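`FC(F)(F)[C:2]([CH:6]=[CH2:3])=[CH2:7].O=C1C=CC(=O)[CH:1]=[C:4]1Cl`

Question: what does exchanging one group on the diene do to the barrier, the transition state and the end point of its addition to the chlorinated ring `O=C1C=CC(=O)C(Cl)=C1`?

The single change sits on C2. The trifluoromethyl member carries a trifluoromethyl group there, in `C=CC(=C)C(F)(F)F`, and the fluoro member carries a fluorine atom, in `C=CC(=C)F`. The ring partner is identical in both reactions, and the labelled reaction of the trifluoromethyl member is `FC(F)(F)[C:2]([CH:6]=[CH2:3])=[CH2:7].O=C1C=CC(=O)[CH:1]=[C:4]1Cl>>O=C1C=CC(=O)[C@H:1]2[CH2:3][CH:6]=[C:2](C(F)(F)F)[CH2:7][C@@:4]12Cl`.

Two bonds form, C3-C1 and C7-C4. C1 carries a hydrogen and C4 carries the chlorine atom. C3-C6 drops to a single bond, C2-C7 drops to a single bond, C1-C4 drops to a single bond, and C6-C2 rises to a double bond. C2 therefore forms no new bond of its own, yet it belongs to the diene and is directly joined to C7, one end of the diene. C3, the other end, is separated from C2 by C6.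

This leaves three open questions. How high is the barrier with each group? What happens at C7-C4, beside the group, and at C3-C1, beyond C6? Where does each step end?

Energies come first, and energies are given in electronic energy at ωB97M-V/def2-TZVP//B3LYP-D3(BJ)/def2-SVP in the gas phase, unless something else is named, and a barrier is counted from the separated molecules. For the pair, going from the fluoro member to the trifluoromethyl member lowers the barrier in electronic energy above the separated molecules at ωB97M-V/def2-TZVP//B3LYP-D3(BJ)/def2-SVP in the gas phase by 1.5 kcal/mol, from 18.6 kcal/mol to 17.1 kcal/mol.

Now to the transition states. In each member the reacting atoms form a ring of six atoms, and the shape is exo. For the bonds, by bond order is meant the Wiberg bond order in the IAO basis, at B3LYP-D3(BJ)/def2-SVP. On the position along the path, the transition state is early in both members. How far have C7-C4 and C3-C1 come, and how evenly? In the calculation, the two members are about the same in the mean share of their change in bond order that the two forming bonds have made, the share of its change in bond order that C3-C1 has made, the share of its change in bond order that C7-C4 has made and the synchronicity, all at the transition state.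

The product has a new six-membered ring of C1, C3, C6, C2, C7 and C4, with the group still on C2, now at the double bond C6-C2. For this end point, the reaction energy in electronic energy between the separate, relaxed molecules of the two sides at ωB97M-V/def2-TZVP//B3LYP-D3(BJ)/def2-SVP in the gas phase for the trifluoromethyl member, -47.9 kcal/mol, is lower than that for the fluoro member, -45.2 kcal/mol.

The method that optimised the two saddle points gives its own barriers, and the barrier in electronic energy above the separated molecules at B3LYP-D3(BJ)/def2-SVP in the gas phase for the fluoro member, 12.3 kcal/mol, is higher than that for the trifluoromethyl member, 10.4 kcal/mol.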